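The forecaster could see the drawn structures, the list of bonds that change and what was being asked. It could see no energy, no length and no bond order from the calculation. The reactant is `CC[NH:8][CH:5]=O`, and the products are `CC[N:8]=[C:5]=O` and `[H][H]`. Read off the drawing, N8 carries an ethyl group and H8, and C5 carries H5 and a doubly bonded oxygen. N8-H8 breaks, C5-H5 breaks and H8-H5 forms. The four reacting atoms N8, C5, H5 and H8 make up a ring of four at the transition state.

The forecaster reasoned that a ring this small is an electronically unfavourable way to expel the two hydrogens. It expected that they would have to bend hard toward each other over the bond joining carbon and nitrogen. On the barrier, the forecaster thought that the kind of functional and the small basis should pull the value down somewhat within the range it had in mind. The ethyl group was expected to matter hardly at all. For the geometry, the forecaster pictured H5 as hydride-like and H8 as proton-like. The forecaster argued that the carbon left by H5 would be steadied by the lone pairs on its oxygen and nitrogen neighbours. It therefore expected H5 to sit well out from C5, leaning toward H8, with a strongly stretched bond. The stretch of the bond from N8 to H8 was expected to be the gentler of the two. With both breaking bonds stretched and the two hydrogens close, the forecaster judged that the transition state should lie toward the product side.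

The data set of Grambow, Pattanaik and Green reports no path followed down from this saddle point; it checked that the motion of the imaginary mode fits the bonds that change. The saddle point and the energies at B97-D3/def2-mSVP are the set's: electronic energies in the gas phase, each side as the set optimised it, the molecules of a side together as one complex. Ours, at B3LYP-D3(BJ)/def2-SVP on the set's geometries, are the bond orders (Wiberg, IAO basis), the IAO charges and any energy named at that level.

The geometry comes before the energies. For the formyl hydrogen, the optimised structures have C5-H5 at 1.11 Å in the reactant and C5-H5 at 1.52 Å at the transition state. On that distance, the forecast of 1.65 Å for C5-H5 is 0.13 Å longer than the calculated value and counts as a hit. The hydrogen on nitrogen is next, with N8-H8 at 1.02 Å in the reactant and N8-H8 at 1.39 Å at the transition state. The forecast of 1.30 Å for N8-H8 is 0.09 Å shorter than the calculated value and counts as a hit. Between the two hydrogens the saddle point shows H8-H5 at 1.00 Å, set against H8-H5 at 0.75 Å in the products' complex. The vibration that marks the saddle point appears as a single imaginary frequency of 1927i cm-1.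

Now the energies. The reaction as a whole has a reaction energy that comes to 17.2 kcal/mol. For the way back there is a 60.6 kcal/mol reverse barrier above the products' complex. In the forward direction the calculation finds a barrier of 77.7 kcal/mol above the reactant. As for this height, the blind forecast of 76.0 kcal/mol for the barrier lies 1.7 kcal/mol under the calculated value and counts as a hit.

What remains is how far each bond has come at the saddle point, judged by bond orders. For the two breaking bonds, C5-H5 has made 59% of its change in bond order at the transition state, and N8-H8 has made 62% of its change in bond order. For the forming one, H8-H5 has made 36% of its change in bond order. Over all of them, on average the three forming and breaking bonds stand at 52% of their change in bond order. Regarding where that places the saddle point, the blind forecast that the transition state would be late does not hold: this is a central transition state.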